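In `O[C@@H]1CN=[CH:7][O:3][CH2:6]1>>O[C@H](CN=[CH2:7])[CH:6]=[O:3]`, C7 carries one hydrogen and stands between O3 and a nitrogen, to which it is double-bonded. C6 is a methylene carbon, bonded to O3 and to the carbon that bears the hydroxyl group, and H6 is one of its two hydrogens.

In this step a carbon-hydrogen bond forms, a carbon-hydrogen bond breaks, a carbon-oxygen bond breaks and a carbon-oxygen single bond becomes a double bond; the steps of its class, steps that start from one molecule, taken from two public data sets and computed anew, all share this pattern of bonds between the same elements. Of a structure only the changing bonds, and which of them have an atom in common, decide on membership; 9 non-hydrogen atoms is the largest member's size.

What is the starting molecule? It is a neutral six-membered ring of four carbons, one nitrogen and one oxygen. Beyond the atoms named so far, the ring closes through a methylene carbon that links the nitrogen to the hydroxyl-bearing carbon. Neither structure carries a formal charge.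

Which bonds change, and between which atoms? H6 passes from C6 to C7: C6-H6 breaks and C7-H6 forms. In the same step O3-C7 breaks, which opens the ring, and C6-O3 rises to a double bond.

What shape do the reacting atoms take at the saddle point? C6, H6, C7 and O3 form a ring of four atoms there.

What is new in the product? It is an open chain with an aldehyde group at one end, where C6 bears one hydrogen and the double bond to O3. At the other end C7 is a methylene end on the nitrogen, with the former H6 as one of its two hydrogens.

The two barriers told here count from the minimum at the reactant end of the path; in this class one molecule passes through the saddle point; all at B3LYP-D3(BJ)/def2-SVP, geometries and harmonic frequencies too, as an ideal gas at 298.15 K and 1 atm. The Gibbs free energy of activation is the electronic barrier plus the changes in zero-point energy and thermal enthalpy, plus the entropy term, which is minus the temperature times the change in entropy. This step's barrier: 84.3 kcal/mol in electronic energy, 79.4 kcal/mol in free energy; the correction is -4.9 kcal/mol. Among 63 steps of this class the correction runs from -5.7 kcal/mol to -2.8 kcal/mol in four cases of five, with -4.1 kcal/mol as its median; the step told here lies inside that range. With 4.1 kcal/mol taken off, the electronic barrier met the barrier in free energy within 1.6 kcal/mol in at least four of five counted steps; the same serves for a further step of the class. Here: 80.2 kcal/mol with the median correction, 79.4 kcal/mol by the calculation: 0.8 kcal/mol apart, inside the margin.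

How often such an estimate holds was counted on some computed cases of the class; for further cases it may hold less often.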